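Start with what you can read off the drawing. In the dipole `C/[N+:4]([CH2-:3])=[CH:5]/C` the middle atom N4 carries a methyl group. On one side of N4 stands C3, a bare methylene end, and on the other side stands C5, which bears a methyl group. In the alkene `C/[CH:2]=[CH:9]\CO` the double bond joins C2, which bears a methyl group, to C9, which bears a hydroxymethyl group.

What can these two partners do? Each end of the dipole takes one alkene carbon, and a ring of five atoms closes. One way is drawn here: `C/[N+:4]([CH2-:3])=[CH:5]/C.C/[CH:2]=[CH:9]\CO>>C[N:4]1[CH2:3][C@H:9](CO)[C@H:2](C)[C@H:5]1C`. Which bonds are at stake? On path 1 and path 2, C5-C2 and C3-C9 form. On path 3 and path 4, C5-C9 and C3-C2 form. Path 1 and path 3 are endo, path 2 and path 4 are exo, and the reference group is the methyl group on the alkene. Path 1 ends in `C[C@H]1[C@@H](CO)CN(C)[C@@H]1C`, path 2 in `C[C@@H]1[C@H](CO)CN(C)[C@@H]1C`, path 4 in `C[C@@H]1CN(C)[C@H](C)[C@@H]1CO` and path 3 in `C[C@@H]1[C@@H](CO)[C@@H](C)CN1C`.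

What would you guess from the drawing alone? The forecaster reasoned that the hydroxyl group would reach across to the dipole, and that this contact would work best at C3. The forecaster thought that only an endo path could offer such a contact. Path 1 should therefore have the lowest barrier, and path 3 should come next with a weaker contact. The exo paths would forfeit the contact, and path 2 should still come before path 4 on the charge match at C3.

Unless something else is named, an energy here is an electronic energy at ωB97M-V/def2-TZVP on geometries from B3LYP-D3(BJ)/def2-SVP in the gas phase and a barrier is counted from the separated molecules. The blind forecast that the barriers would rise in the order path 1, path 3, path 2 and path 4 does not hold: in rising order of the barrier in electronic energy above the separated molecules at ωB97M-V/def2-TZVP//B3LYP-D3(BJ)/def2-SVP in the gas phase: path 4, 0.5 kcal/mol, and path 2, 1.0 kcal/mol, and path 1, 1.2 kcal/mol, about the same; path 3, 2.3 kcal/mol.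

Now follow each path to its transition state. Charges are IAO charges and bond orders are Wiberg bond orders in the IAO basis, at B3LYP-D3(BJ)/def2-SVP. Take path 1: C5-C2 has made 34% of its change in bond order at the transition state of path 1, and C3-C9 has made 26% of its change in bond order. Path 2 has the same pair of bonds: C5-C2 has made 31% of its change in bond order at the transition state of path 2, and C3-C9 has made 29% of its change in bond order. At the transition state of path 2, C5-C2 and C3-C9 are about equally far along. Path 4 has the other pair: C5-C9 has made 26% of its change in bond order at the transition state of path 4, and C3-C2 has made 32% of its change in bond order. Path 3 has that pair too: C5-C9 has made 26% of its change in bond order at the transition state of path 3, and C3-C2 has made 35% of its change in bond order. Where on the way do these saddle points stand? The transition state is early in all four paths.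

How do the barriers stand to one another? The barrier in electronic energy above the separated molecules at ωB97M-V/def2-TZVP//B3LYP-D3(BJ)/def2-SVP in the gas phase of path 4 and that of path 2 lie 0.5 kcal/mol apart, which counts as about the same. Path 4 and path 2 lie too close to name a winner. Set path 4 beside path 1: the barrier in electronic energy above the separated molecules at ωB97M-V/def2-TZVP//B3LYP-D3(BJ)/def2-SVP in the gas phase of path 4 and that of path 1 lie 0.7 kcal/mol apart, which counts as about the same. Set it beside path 3: the barrier in electronic energy above the separated molecules at ωB97M-V/def2-TZVP//B3LYP-D3(BJ)/def2-SVP in the gas phase of path 4 lies 1.8 kcal/mol below that of path 3. The series as a whole spans a range of 1.8 kcal/mol between the lowest and the highest value of the barrier in electronic energy above the separated molecules at ωB97M-V/def2-TZVP//B3LYP-D3(BJ)/def2-SVP in the gas phase in the series.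

What sets these transition states apart? Look at the two ends of the dipole. For C5, in rising order of the charge on C5 at the transition state: path 4, -0.16 e, and path 3, -0.14 e, about the same; path 2, -0.09 e, and path 1, -0.08 e, about the same. For C3, in rising order of the charge on C3 at the transition state: path 1, -0.34 e, and path 2, -0.34 e, about the same; path 4, -0.27 e, and path 3, -0.26 e, about the same. Then the alkene carbons. Path 1 shows a charge of -0.13 e on C2 at the transition state of path 1 and a charge of -0.21 e on C9. Path 4 shows a charge of -0.15 e on C2 at the transition state of path 4 and a charge of -0.20 e on C9.

And the products? Path 1 comes to a reaction energy on path 1 of -72.9 kcal/mol in electronic energy between the separate, relaxed molecules of the two sides at ωB97M-V/def2-TZVP//B3LYP-D3(BJ)/def2-SVP in the gas phase. Path 2 comes to a reaction energy on path 2 of -75.7 kcal/mol in electronic energy between the separate, relaxed molecules of the two sides at ωB97M-V/def2-TZVP//B3LYP-D3(BJ)/def2-SVP in the gas phase. Path 4 comes to a reaction energy on path 4 of -76.2 kcal/mol in electronic energy between the separate, relaxed molecules of the two sides at ωB97M-V/def2-TZVP//B3LYP-D3(BJ)/def2-SVP in the gas phase. Path 3 comes to a reaction energy on path 3 of -74.9 kcal/mol in electronic energy between the separate, relaxed molecules of the two sides at ωB97M-V/def2-TZVP//B3LYP-D3(BJ)/def2-SVP in the gas phase.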